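Reacting atoms as drawn in `C[C@H:8]1[CH-:5][C@@H](O)[N@@H+:3]1C>>C/[CH:8]=[CH:5]\C(O)[NH:3]C`: C8 carries a methyl group and one hydrogen, N3 carries a methyl group, one hydrogen and the formal plus charge, and C5 carries one hydrogen and the formal minus charge. In this step a carbon-nitrogen bond breaks and a carbon-carbon single bond becomes a double bond; the steps of its class, steps that start from one molecule, taken from a public data set and computed anew, all share this pattern of bonds between the same elements. In the steps of one class the same bonds change and the same ones share an atom; the members have at most 10 non-hydrogen atoms.

The reactant is a four-membered ring of one nitrogen and three carbons. Going round it: N3 is bonded to C8, C8 to C5, C5 to the carbon bearing the hydroxyl group, and that carbon back to N3. The two charged atoms are not bonded to each other; C8 and the hydroxyl-bearing carbon each link them. C8 is the atom shared by both changing bonds. N3-C8 breaks, which opens the ring, and C5-C8 rises to a double bond. The product is an open chain, drawn cis about that new double bond, and C5 is now a neutral alkene carbon. N3 is a neutral amine nitrogen, and its bond to the hydroxyl-bearing carbon is now its only link to the chain.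

Geometries from B3LYP-D3(BJ)/def2-SVP; on them electronic energies in the gas phase, barriers from the minimum at the reactant end of the path. At M06-2X/def2-TZVP this step's barrier is 11.2 kcal/mol, at ωB97M-V/def2-TZVP 10.8 kcal/mol: a move by -0.4 kcal/mol. The 87 steps of its class computed alike show -0.9 kcal/mol in the median for that change, eight of ten between -1.5 kcal/mol and -0.3 kcal/mol: this step lies inside that span. The barrier at ωB97M-V/def2-TZVP of a next step computed alike is estimated by its barrier at M06-2X/def2-TZVP with the class's median added, give or take 0.6 kcal/mol: of the steps counted, eight of ten or more bear that out. With nothing added this step's barrier at M06-2X/def2-TZVP lies 0.4 kcal/mol from the one at ωB97M-V/def2-TZVP; the class's median brings it to 10.3 kcal/mol, which is 0.5 kcal/mol off: within the allowance; on this step the median added makes the miss larger, not smaller. The 87 steps counted include this step.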